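In `C[C:1]1=[C:7](Br)[CH2:2][O:9][S@:3](=O)[CH2:6]1` the six ring atoms are C1, C7, C2, O9, S3 and C6. A methyl group sits on C1 and a bromine atom on C7, and these two carbons carry the ring double bond. Next to them stand two methylene carbons: C2, which is bonded to O9, and C6, which is bonded to S3. The sulfur atom S3 bears one further oxygen outside the ring. The ring oxygen and the sulfur are neighbours, and the two substituted carbons lie across the ring from them.

The change as drawn is `C[C:1]1=[C:7](Br)[CH2:2][O:9][S@:3](=O)[CH2:6]1>>C[C:1]([C:7](Br)=[CH2:2])=[CH2:6].O=[S:3]=[O:9]`. C6-S3 breaks and C2-O9 breaks. S3 departs with O9 and its other oxygen as `O=[S:3]=[O:9]`, and the carbon chain remains as the diene `[CH2:6]=[C:1](C)[C:7](=[CH2:2])Br`. C6-C1 rises to a double bond, C7-C2 rises to a double bond and C1-C7 drops to a single bond. O9-S3 rises to a double bond in the departing fragment.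

There is one set of bond changes and there are two paths, named endo and exo. The endo path starts from `C[C:1]1=[C:7](Br)[CH2:2][O:9][S@:3](=O)[CH2:6]1` and the exo path from `C[C:1]1=[C:7](Br)[CH2:2][O:9][S@@:3](=O)[CH2:6]1`, two drawings that are mirror images, but the hand drawn is arbitrary and either enantiomer can take either path. Both paths lead to the same two molecules, and on each the reacting atoms form a ring of six atoms at the transition state.

Which feature of the structures would separate the two paths? From the structures one would expect the oxygen outside the ring on S3 to do so. The forecaster reasoned that in the endo arrangement this oxygen would lie over C1 and C7, where its overlap with the emerging diene would stabilise the transition state. The forecaster thought that the exo arrangement would lack this contact and offer nothing in return. The forecaster expected that the endo path would have the lower barrier. The forecaster reasoned that the gap would come from this one interaction alone, since both paths would begin from the same reactant minimum.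

The setting, unless another is named: electronic energy, ωB97M-V/def2-TZVP//B3LYP-D3(BJ)/def2-SVP, the gas phase, with a barrier measured from the reactant at its lowest located minimum. The blind forecast that the endo path would have the lower barrier holds: the barrier in electronic energy above the reactant at its lowest located minimum at ωB97M-V/def2-TZVP//B3LYP-D3(BJ)/def2-SVP in the gas phase on the endo path, 25.5 kcal/mol, is lower than that on the exo path, 28.0 kcal/mol. On the size of the separation, the blind forecast of 2.0 kcal/mol for the gap by which the endo path would lie below the other, both barriers taken in electronic energy above the reactant at its lowest located minimum at ωB97M-V/def2-TZVP//B3LYP-D3(BJ)/def2-SVP in the gas phase, came out 0.5 kcal/mol too small, which counts as a hit. In the calculation, the endo path is favoured over the exo path, of the paths computed, and the barrier in electronic energy above the reactant at its lowest located minimum at ωB97M-V/def2-TZVP//B3LYP-D3(BJ)/def2-SVP in the gas phase of the exo path lies 2.5 kcal/mol above that of the endo path. A second pair of barriers accompanies the first: the barrier in electronic energy above the reactant at its lowest located minimum at B3LYP-D3(BJ)/def2-SVP in the gas phase on the exo path, 22.9 kcal/mol, is higher than that on the endo path, 21.7 kcal/mol. The reaction energy of each path is the next quantity, and the reaction energy in electronic energy between the separate, relaxed molecules of the two sides at ωB97M-V/def2-TZVP//B3LYP-D3(BJ)/def2-SVP in the gas phase on the endo path, 11.3 kcal/mol, and that on the exo path, 11.4 kcal/mol, are about the same. The small gap between these reaction energies can only come from the conformers computed.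

How far has each breaking bond come at the saddle point? The optimised structures have C6-S3 at 2.24 Å and C2-O9 at 1.98 Å at the endo transition state, and C6-S3 at 2.33 Å and C2-O9 at 1.96 Å at the exo transition state. For the progress of each bond, by bond order is meant the Wiberg bond order in the IAO basis, at B3LYP-D3(BJ)/def2-SVP. The two paths are about the same in the C2-O9 distance, the share of its change in bond order that C6-S3 has made and the share of its change in bond order that C2-O9 has made, all at the transition state. The transition state is central in both paths. For the exo path taken alone, C2-O9 and C6-S3 are about equally far along at the exo transition state. The other breaking bond is C6-S3, and C6-S3 at the exo transition state, 2.33 Å, is longer than that bond at the endo transition state, 2.24 Å. Does the barrier go along with the C6-S3 distance at the transition state?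

In this pair the lower barrier in electronic energy above the reactant at its lowest located minimum at ωB97M-V/def2-TZVP//B3LYP-D3(BJ)/def2-SVP in the gas phase goes with the shorter C6-S3 distance at the transition state.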